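The forecaster thought of one thing on seeing the two structures: which ends would meet. The step as drawn is `CC(C)(C)[CH:2]=[N+:3]=[N-:1].c1cc([C:7]#[CH:9])ccn1>>CC(C)(C)[C@@H:2]1[N:3]=[N:1][C:7](c2ccncc2)=[CH:9]1`. As drawn, from left to right, this step is a 1,3-dipolar cycloaddition of a diazo compound to an alkyne. Partner A is `CC(C)(C)[CH:2]=[N+:3]=[N-:1]`, which bears N1, C2 and N3, and partner B is `[CH:9]#[C:7]c1ccncc1`, which bears C7 and C9. C2 carries the tert-butyl group, and N1 is the terminal nitrogen. C7 carries the pyridyl ring, and C9 is the terminal carbon of the alkyne, with its hydrogen. Two bonds must form, C2-C9 and N1-C7, and they close a ring of five atoms.

Which of the two forming bonds should be the shorter one on the way there? The forecaster reasoned that C2 would be the nucleophilic end of the dipole. It argued that the pyridyl ring on C7 should pull density from the triple bond and make C9 the more electrophilic carbon. The meeting of C2 with C9 was thought to be the main interaction. The forecaster also thought that N1 would be the weaker nucleophile and that C7, the more substituted carbon, would be the harder target. It concluded that C2-C9 should be clearly shorter than N1-C7 at the transition state.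

How far from the product should that structure lie? The forecaster expected both bonds to stay long against their final single-bond values. It reasoned that little sigma character should have developed by then. It also argued that the tert-butyl group should loosen the geometry further. The forecaster concluded that the transition state would be early.

How high should the barrier be? The forecaster judged that a diazo compound and an activated alkyne should react fairly easily. It expected the pyridyl ring to lower the barrier and the tert-butyl group to raise it slightly.

How long are the forming bonds in the calculation? The optimised transition state has C2-C9 measuring 2.18 Å at the transition state. The forecast of 2.20 Å for C2-C9 proved 0.02 Å too long, which counts as a hit. The same structure has N1-C7 measuring 2.51 Å. The forecast of 2.55 Å for N1-C7 proved 0.04 Å too long, which counts as a hit.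

What kind of saddle point is this? It carries a single imaginary frequency of 391i cm-1, and the path runs in one stage. C2-C9 makes up 67% of the stretching of the two forming bonds in the imaginary mode, and N1-C7 makes up 33% of the stretching of the two forming bonds in the imaginary mode.

By bond order is meant the Wiberg bond order in the IAO basis, by charge the IAO charge, at B3LYP-D3(BJ)/def2-SVP. How far have the forming bonds come at the saddle point? The calculation has C2-C9 with a bond order of 0.34 at the transition state and N1-C7 with a bond order of 0.17. The ring at the other end of the path has C2-C9 measuring 1.49 Å at the product end of the path and N1-C7 measuring 1.44 Å. C2-C9 has covered 32% of the way to its product bond order at the transition state, and N1-C7 has covered 16% of the way to its product bond order. The two forming bonds have made 24% of their change in bond order on average. The optimised structure also shows a synchronicity of 0.67 at the transition state. The blind forecast that the transition state would be early holds: the saddle point is early.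

How much charge has moved between the two molecules at that point? Partner A has given up 0.17 e of charge at the transition state, and partner B has taken up 0.17 e of charge at the transition state. Which pair of frontier orbitals lies closer? The gap from the HOMO of partner A to the LUMO of partner B at B3LYP-D3(BJ)/def2-SVP, 4.0 eV, is smaller than the gap from the HOMO of partner B to the LUMO of partner A at B3LYP-D3(BJ)/def2-SVP, 6.0 eV.

What does the step release, and what does reaching the saddle point cost? Energies are given in electronic energy at ωB97M-V/def2-TZVP//B3LYP-D3(BJ)/def2-SVP in the gas phase and a barrier is counted from the separated molecules, unless something else is named. Between the two ends of the path, the calculation has a -60.7 kcal/mol reaction energy in electronic energy between the separate, relaxed molecules of the two sides at ωB97M-V/def2-TZVP//B3LYP-D3(BJ)/def2-SVP in the gas phase. At the transition state, the 13.0 kcal/mol of electronic energy to distort partner A, the 7.9 kcal/mol of electronic energy to distort partner B and the electronic interaction energy of -12.9 kcal/mol between them add up to the barrier of 8.0 kcal/mol in electronic energy above the separated molecules at B3LYP-D3(BJ)/def2-SVP in the gas phase.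

How high is the barrier, then? One set of structures, the saddle point and the minima on both sides as optimised at B3LYP-D3(BJ)/def2-SVP, gives a barrier in electronic energy above the separated molecules in the gas phase of 8.0 kcal/mol at B3LYP-D3(BJ)/def2-SVP, 6.4 kcal/mol at B3LYP-D3(BJ)/6-31G(d), 13.3 kcal/mol at M06-2X/def2-TZVP, 11.1 kcal/mol at ωB97X-D/def2-SVP and 12.0 kcal/mol at ωB97M-V/def2-TZVP. The blind forecast of 14.0 kcal/mol for the barrier in electronic energy above the separated molecules at ωB97M-V/def2-TZVP//B3LYP-D3(BJ)/def2-SVP in the gas phase proved 2.0 kcal/mol too high, which counts as a hit.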